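`C#C[C@@H:8](C)[O:3][CH:7]=O`

We start with the ring of four atoms in which the bonds change: C8, H8, C7 and O3. The reaction on the board is `C#C[C@@H:8](C)[O:3][CH:7]=O>>C#C[C:8](C)=[O:3].O=[CH2:7]`. Let us take the reactant alone, `C#C[C@@H:8](C)[O:3][CH:7]=O`, and walk round it slowly. C8 carries H8, a methyl group, an ethynyl group and O3. O3 is bonded to C7. C7 carries its own hydrogen and a doubly bonded oxygen, and both of these stand outside the ring. The sides of the ring that exist as drawn are C8 to H8, C8 to O3 and O3 to C7; the side between H8 and C7 has no bond yet.

On the right of the arrow stand two molecules. In `C#C[C:8](C)=[O:3]`, C8 keeps its methyl group and its ethynyl group, and O3 is doubly bonded to C8. In `[CH2:7]=O`, C7 holds its doubly bonded oxygen, its own hydrogen and the former H8.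

Setting the two sides against each other, we can list the changes. C8-H8 breaks. C7-H8 forms. O3-C7 breaks. C8-O3 rises to a double bond. That makes two bonds that break, one that forms and one that gains double-bond character, all inside one ring.

What stands open on the board? Where along the path does the transition state lie, and how high is it? And do the bonds change together or one after the other?

We fix our conventions now. One of them: energies are given in electronic energy at B3LYP-D3(BJ)/def2-SVP in the gas phase, unless something else is named, and a barrier is counted from the minimum at the reactant end of the path. The other: charges are IAO charges and bond orders are Wiberg bond orders in the IAO basis.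

We pick a point on the climb and look at three distances in the ring, those of C7-H8, C8-H8 and O3-C7, each with its bond order. 24% into the stretch of the path in which the bonds change, the electronic energy at B3LYP-D3(BJ)/def2-SVP in the gas phase stands at 32.8 kcal/mol above the minimum at the reactant end of the path; C7-H8 is 1.89 Å long (bond order 0.03), C8-H8 is 1.12 Å long (0.85), O3-C7 is 1.46 Å long (0.89).

So where does the transition state lie on this stretch? The transition state comes at 63% of the stretch of the path in which the bonds change. Judged by how far the bond changes have come, the transition state is central.

And how high is this saddle point? Its height comes out as a 72.7 kcal/mol barrier in electronic energy above the minimum at the reactant end of the path at B3LYP-D3(BJ)/def2-SVP in the gas phase, and right beside it stands a 75.2 kcal/mol barrier in electronic energy above the minimum at the reactant end of the path at ωB97M-V/def2-TZVP//B3LYP-D3(BJ)/def2-SVP in the gas phase.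

Now we return to the three bonds and ask of each where along the stretch it reaches its midpoint. O3-C7 is half changed at 57% of the stretch of the path in which the bonds change; C8-H8 is half changed at 59% of that stretch; C7-H8 is half changed at 62% of that stretch. As for the overall form of the profile, the path runs in one stage.

Next we look at the same ring at the saddle point, with the same three bonds on the board. 63% into the stretch of the path in which the bonds change, the electronic energy at B3LYP-D3(BJ)/def2-SVP in the gas phase stands at 72.7 kcal/mol above the minimum at the reactant end of the path; C7-H8 is 1.33 Å long (bond order 0.49), C8-H8 is 1.49 Å long (0.33), O3-C7 is 1.75 Å long (0.48). At 63% of that stretch the path is not yet at its end: the energy there lies 47.8 kcal/mol above the minimum at the product end of the path. The calculation gives a 24.9 kcal/mol reaction energy in electronic energy between the minima at the two ends of the path at B3LYP-D3(BJ)/def2-SVP in the gas phase.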